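What do the drawn structures say before any energy is asked for? The ring of `Br[c:5]1[cH:8][cH:4]o[cH:2]1` has five atoms, one of them oxygen. C2 and C4 are the two carbons next to that oxygen, and bromine sits on C5, the neighbour of C2. In `[CH2:7]=[C:9](Br)C(=O)OC` the carbon C9 bears a bromine and the methyl ester group, and C7 is a plain methylene end. In the product `COC(=O)[C@@:9]1(Br)[CH2:7][C@H:4]2[CH:8]=[C:5](Br)[C@@H:2]1O2` two bonds are new: C4-C7 forms and C2-C9 forms. C8-C5 rises to a double bond, and C7-C9 drops to a single bond. The oxygen ends as a bridge between C2 and C4.

How high should the climb be? The forecaster reasoned that the ester group on C9 would speed the addition. It thought that the bromine on C5 would offset a part of that help. The forecaster judged this kind of ring to be a weak four-carbon partner, so it expected a climb above that of an open chain. For the reaction energy, the forecaster reasoned that two new single bonds would be paid for with the ring's special stability and with the cost of the bridged skeleton.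

A number needs its convention: barriers are counted from the separated molecules; unless something else is named they are given in electronic energy, in the gas phase, at ωB97M-V/def2-TZVP//B3LYP-D3(BJ)/def2-SVP. The saddle point, with its ring of six reacting atoms, stands at a 17.1 kcal/mol barrier in electronic energy above the separated molecules at ωB97M-V/def2-TZVP//B3LYP-D3(BJ)/def2-SVP in the gas phase. On the height, the blind forecast of 22.0 kcal/mol for the barrier in electronic energy above the separated molecules at ωB97M-V/def2-TZVP//B3LYP-D3(BJ)/def2-SVP in the gas phase was 4.9 kcal/mol too high. What lies on the product side? The blind forecast of -14.0 kcal/mol for the reaction energy in electronic energy between the separate, relaxed molecules of the two sides at ωB97M-V/def2-TZVP//B3LYP-D3(BJ)/def2-SVP in the gas phase was 3.8 kcal/mol too high.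

Which kind of energy is meant? With the vibrations' lowest level counted in, going from electronic energy to electronic energy with zero-point energy at B3LYP-D3(BJ)/def2-SVP in the gas phase raises the barrier, counted from the separated molecules, by 1.1 kcal/mol. The enthalpy of activation is the difference in heat content between the saddle point and the starting molecules, thermal terms included. For it, going from electronic energy to enthalpy at B3LYP-D3(BJ)/def2-SVP in the gas phase moves the barrier, counted from the separated molecules, by 0.7 kcal/mol, which counts as about the same. Next comes the free energy: going from electronic energy to free energy (harmonic, 1 atm) at B3LYP-D3(BJ)/def2-SVP in the gas phase raises the barrier, counted from the separated molecules, by 14.9 kcal/mol. With the low modes treated otherwise, going from electronic energy to free energy (low modes after Grimme, 1 atm) at B3LYP-D3(BJ)/def2-SVP in the gas phase raises the barrier, counted from the separated molecules, by 15.5 kcal/mol. Changing the standard state leaves a 30.1 kcal/mol barrier in free energy (harmonic, 1 M) above the separated molecules at ωB97M-V/def2-TZVP//B3LYP-D3(BJ)/def2-SVP in the gas phase.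

What does the choice of level do? Keeping the structures of the saddle point and of the minima on both sides as B3LYP-D3(BJ)/def2-SVP gave them, the barrier in electronic energy above the separated molecules in the gas phase is 12.5 kcal/mol at B3LYP-D3(BJ)/def2-SVP, 16.4 kcal/mol at B3LYP-D3(BJ)/def2-TZVP, 17.3 kcal/mol at M06-2X/def2-TZVP, 19.6 kcal/mol at ωB97X-D/def2-TZVP and 17.1 kcal/mol at ωB97M-V/def2-TZVP. And a medium around the molecules? In the one model of acetonitrile, going from the gas phase to the SMD (solvation model based on density) continuum model of acetonitrile at B3LYP-D3(BJ)/def2-SVP, in electronic energy, lowers the barrier, counted from the separated molecules, by 1.1 kcal/mol. For toluene, going from the gas phase to the SMD (solvation model based on density) continuum model of toluene at B3LYP-D3(BJ)/def2-SVP, in electronic energy, moves the barrier, counted from the separated molecules, by 0.2 kcal/mol, which counts as about the same.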